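Which bonds have to be made and broken between the labelled atoms in `CC[C:6](C(=[OH+])[C:4](Cl)=[CH2:8])=[CH2:7]>>CC[C:6]1=C(O)[C+:4](Cl)[CH2:8][CH2:7]1`, and what barrier does this step have? As drawn, from left to right, this step is a Nazarov cyclisation.

One bond has to be made, C8-C7, and none is broken outright: C8-C4 drops to a single bond, and C6-C7 drops to a single bond. The reactant is a cation, a protonated divinyl ketone. Its central carbon has no label and carries the protonated oxygen, which holds one hydrogen and the formal positive charge. That central carbon is bonded to C4 and to C6, the inner carbons of the two vinyl units. On one side, C4 bears a chlorine atom and is doubly bonded to C8. On the other side, C6 bears an ethyl group and is doubly bonded to C7. C7 and C8 are terminal methylene carbons, each with two hydrogens and no further substituent. The chain from C7 through C6, the central carbon and C4 to C8 runs over five carbons, and its two ends are the atoms to be joined. The chlorine atom and the ethyl group thus stand on the inner carbons, and neither stands on a carbon of the new bond. The step is intramolecular: reactant and product are one molecule each, with the same atoms and the same net positive charge.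

The product is a five-membered carbocycle, closed by a new bond between two methylene groups. In its ring, C6 keeps the ethyl group and is doubly bonded to the central carbon, which now bears a hydroxy group, and the formal positive charge stands on C4, which keeps the chlorine atom.

The geometries come from B3LYP-D3(BJ)/def2-SVP; the barriers, electronic energies in the gas phase, count from the reactant at its lowest located minimum. This step's barrier is 12.7 kcal/mol at B3LYP-D3(BJ)/def2-SVP and 12.4 kcal/mol at B3LYP-D3(BJ)/def2-TZVP: it moves by -0.3 kcal/mol. For that change the class's median is -0.4 kcal/mol over 130 steps computed alike; eight of ten lie between -1.5 kcal/mol and +0.2 kcal/mol; this step lies inside that span. Between B3LYP-D3(BJ)/def2-SVP and B3LYP-D3(BJ)/def2-TZVP the class's median move is small, -0.4 kcal/mol: on a next step of this class computed alike it is the allowance that counts: 1.1 kcal/mol around the barrier at B3LYP-D3(BJ)/def2-SVP with the median added, as in eight of ten or more of these steps. On this step itself 12.7 kcal/mol with the median added gives 12.3 kcal/mol, 0.1 kcal/mol from the 12.4 kcal/mol at B3LYP-D3(BJ)/def2-TZVP: within that allowance; without the median added the miss is 0.3 kcal/mol; this step is itself among the 130 steps counted.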